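Three bonds have to be made and two broken in `C/[CH:5]=[CH:8]\C1OCCO1.C[C:6](=[O:7])[O:1][OH:2]>>C[C@@H:5]1[C@H:8](C2OCCO2)[O:2]1.C[C:6]([OH:7])=[O:1]`: C5-O2, C8-O2 and H2-O7 form, while O2-H2 and O2-O1 break. The step drawn here, read from left to right, is an epoxidation of an alkene by a peracid (the Prilezhaev reaction). In the peracid `C[C:6](=[O:7])[O:1][OH:2]`, O2 is bonded to O1 and H2; in the product `C[C@H:5]1[O:2][C@H:8]1C1OCCO1`, it is bonded to C5 and C8 in a three-membered ring. H2 passes to O7, and the rest of the peracid leaves as the acid `C[C:6](=[O:1])[OH:7]`. C5-C8 drops to a single bond, O1-C6 rises to a double bond, and C6-O7 drops to a single bond. C5 carries a methyl group and C8 a five-membered ring with two oxygen atoms, and that ring stays untouched in the step.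

The saddle point and the minima on both sides were optimised at B3LYP-D3(BJ)/def2-SVP, the geometry's own level, and every other level here is a single point on those geometries. How high is the barrier at the geometry's own level? What does each of the other levels make of the same saddle point? And what reaction energy belongs to each of them?

Unless something else is named, barriers are counted from the separated molecules and given in electronic energy, in the gas phase, at B3LYP-D3(BJ)/def2-SVP. The shifts come ahead of the barriers themselves, taken one functional after another. The series opens with M06-2X/6-31G(d). From B3LYP-D3(BJ)/def2-SVP to M06-2X/6-31G(d)//B3LYP-D3(BJ)/def2-SVP the barrier, counted from the separated molecules, rises by 13.0 kcal/mol; both barriers are in electronic energy in the gas phase. Second in the series stands ωB97M-V/def2-TZVP. From B3LYP-D3(BJ)/def2-SVP to ωB97M-V/def2-TZVP//B3LYP-D3(BJ)/def2-SVP the barrier, counted from the separated molecules, rises by 14.2 kcal/mol; both barriers are in electronic energy in the gas phase. The last two levels share one functional and differ in basis set. From B3LYP-D3(BJ)/def2-SVP to ωB97X-D/6-311+G(d,p)//B3LYP-D3(BJ)/def2-SVP the barrier, counted from the separated molecules, rises by 10.8 kcal/mol; both barriers are in electronic energy in the gas phase. Then, from B3LYP-D3(BJ)/def2-SVP to ωB97X-D/def2-TZVP//B3LYP-D3(BJ)/def2-SVP the barrier, counted from the separated molecules, rises by 14.4 kcal/mol; both barriers are in electronic energy in the gas phase.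

Now the barriers themselves, in the same order of levels. The barrier in electronic energy above the separated molecules in the gas phase, always with the saddle point and the minima on both sides as optimised at B3LYP-D3(BJ)/def2-SVP, comes to 6.9 kcal/mol at B3LYP-D3(BJ)/def2-SVP, 19.9 kcal/mol at M06-2X/6-31G(d), 21.1 kcal/mol at ωB97M-V/def2-TZVP, 17.7 kcal/mol at ωB97X-D/6-311+G(d,p) and 21.3 kcal/mol at ωB97X-D/def2-TZVP.

What energy separates the two sides of the step? The calculation assigns the step a reaction energy of -51.4 kcal/mol in electronic energy between the separate, relaxed molecules of the two sides at B3LYP-D3(BJ)/def2-SVP in the gas phase. The next level in the series yields a reaction energy of -57.8 kcal/mol in electronic energy between the separate, relaxed molecules of the two sides at M06-2X/6-31G(d)//B3LYP-D3(BJ)/def2-SVP in the gas phase. Then comes a reaction energy of -52.0 kcal/mol in electronic energy between the separate, relaxed molecules of the two sides at ωB97M-V/def2-TZVP//B3LYP-D3(BJ)/def2-SVP in the gas phase. The two remaining levels give a reaction energy of -54.6 kcal/mol in electronic energy between the separate, relaxed molecules of the two sides at ωB97X-D/6-311+G(d,p)//B3LYP-D3(BJ)/def2-SVP in the gas phase and a reaction energy of -52.5 kcal/mol in electronic energy between the separate, relaxed molecules of the two sides at ωB97X-D/def2-TZVP//B3LYP-D3(BJ)/def2-SVP in the gas phase.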